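In `Fc1ccc([C:9]#[N+:5][CH2-:8])cc1.O=C1OC[CH:3]=[CH:2]1>>O=C1OC[C@@H:3]2[CH2:8][N:5]=[C:9](c3ccc(F)cc3)[C@H:2]12` there are two bonds to make, C9-C2 and C8-C3, and the drawing shows none that breaks outright. One partner, `[CH2-:8][N+:5]#[C:9]c1ccc(F)cc1`, is a chain of three atoms: C9 carries the fluorophenyl ring, N5 stands in the middle with a formal positive charge, and C8 is a methylene end with a formal negative charge. The other partner, `O=C1[CH:2]=[CH:3]CO1`, is a five-membered ring ester with one carbon-carbon double bond, C2-C3. C2 is bonded to the carbonyl carbon, and C3 to the ring methylene that carries the ring oxygen. Each end of the chain has to bond to one end of that double bond: C9 to C2, and C8 to C3.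

The drawn product is `O=C1OC[C@@H:3]2[CH2:8][N:5]=[C:9](c3ccc(F)cc3)[C@H:2]12`. Here C2-C3 drops to a single bond. The atoms C2, C3, C8, N5 and C9 make up a new five-membered ring, which shares C2-C3 with the ring ester, and N5 and C9 are joined by a double bond in it. The fluorophenyl ring stays on C9.

As drawn, from left to right, this step is a 1,3-dipolar cycloaddition of a nitrile ylide to an alkene.

Three things are open for anyone planning this step: the place of the top of the climb on the path, its height, and how far the bonds have come there.

The setting, unless another is named: electronic energy, B3LYP-D3(BJ)/def2-SVP, the gas phase, with a barrier measured from the complex of the two partners. By bond order is meant the Wiberg bond order in the IAO basis.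

The pairs to watch along the path are C9 with C2 and C8 with C3. Once 3% of the stretch of the path in which the bonds change lies behind, the electronic energy at B3LYP-D3(BJ)/def2-SVP in the gas phase has come to 1.4 kcal/mol above the complex of the two partners; C9-C2 measures 2.72 Å (bond order 0.06), C8-C3 measures 2.93 Å (0.08).

Where on the path does the transition state lie? The transition state is reached at 35% of the stretch of the path in which the bonds change.

How high does it stand? The climb comes out as a barrier of 4.0 kcal/mol above the complex of the two partners, in electronic energy at B3LYP-D3(BJ)/def2-SVP in the gas phase, beside a barrier of 6.2 kcal/mol above the complex of the two partners, in electronic energy at ωB97M-V/def2-TZVP//B3LYP-D3(BJ)/def2-SVP in the gas phase.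

How far have the bond changes come at that point? Judged by how far the bond changes have come at the transition state, 22% on average (under 40% early, over 60% late), the transition state is early; the per cent of the stretch says where it lies on the way, which is another measure. The path runs in one stage.

C9 with C2 and C8 with C3 are the pairs to look at once more. Once 98% of the stretch of the path in which the bonds change lies behind, the electronic energy at B3LYP-D3(BJ)/def2-SVP in the gas phase has come to 47.1 kcal/mol below the complex of the two partners; C9-C2 measures 1.77 Å (bond order 0.86), C8-C3 measures 1.58 Å (0.96). At 98% of that stretch the path is not yet at its end: the energy there lies 15.3 kcal/mol above the minimum at the product end of the path. The calculation gives a reaction energy that comes to -62.4 kcal/mol between the minima at the two ends of the path, in electronic energy at B3LYP-D3(BJ)/def2-SVP in the gas phase. For steps of this kind the more reliable ωB97M-V/def2-TZVP puts the reaction energy about 8 kcal/mol lower than B3LYP-D3(BJ)/def2-SVP does, which would make it about -70 kcal/mol for this step.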